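Here is the step as drawn, with its reacting atoms labelled: `C[C:9]1=[CH:5][CH:7]=[C:10](c2cc(F)cc(F)c2)[CH2:2][S:6](=O)(=O)[CH2:4]1>>C[C:9](/[CH:5]=[CH:7]\[C:10](c1cc(F)cc(F)c1)=[CH2:2])=[CH2:4].O=[S:6]=O`.

The forecaster thought that both carbon-sulfur bonds would break in one kinetic event.

As drawn, from left to right, this step is a cheletropic loss of sulfur dioxide from a 2,7-dihydrothiepine 1,1-dioxide to a hexa-1,3,5-triene whose middle double bond is cis along the chain.

What do the structures offer? The sulfone ring of the reactant has seven atoms. Going round it from sulfur, they are S6, C2, C10, C7, C5, C9 and C4. C2 and C4 are the two methylene carbons on sulfur, and a diene runs over C9, C5, C7 and C10. C10 bears the difluorophenyl group, and C9 bears a methyl group.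

How easy should the loss be? The forecaster reasoned that the electrons of the two sigma bonds and the diene would reorganize together into three new pi bonds. It expected a conjugated triene to form with no geometric pinch along the way. It concluded that the loss should come easily.

How far should each bond stretch? The forecaster mistakenly argued that any radical or charge character developing at C2 should spread into the aryl ring as well as the diene; such character can spread along the diene, but not into the cross-conjugated aryl ring on C10. On that mistaken premise, it thought that C4 should get less help from the methyl group on C9. The forecaster expected C2-S6 to stretch further than C4-S6 at the saddle point.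

Where on the path should the saddle point lie? The forecaster reasoned that both bonds would be stretched only in part by then. It inferred that the pi reorganization would be part way done and that the transition state should be central.

The calculation takes up these questions in turn, beginning with the shape of the path. The path has a single stage.

How far does C2-S6 stretch? The path starts with C2-S6 at 1.84 Å at the reactant end of the path. At the saddle point the optimised structure has C2-S6 at 2.53 Å at the transition state. The forecast of 2.45 Å for C2-S6 is 0.08 Å shorter than the calculated value and counts as a hit.

And C4-S6? This bond on sulfur has C4-S6 at 1.83 Å at the reactant end of the path and C4-S6 at 2.13 Å at the transition state. The forecast of 2.25 Å for C4-S6 is 0.12 Å longer than the calculated value and counts as a hit.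

What moves at the saddle point? The structure there carries a single imaginary frequency of 246i cm-1. C2-S6 makes up 37% of the stretching of the two breaking bonds in the imaginary mode, and C4-S6 makes up 63% of the stretching of the two breaking bonds in the imaginary mode.

How far have the bonds come in electronic terms? By bond order is meant the Wiberg bond order in the IAO basis, by charge the IAO charge, at B3LYP-D3(BJ)/def2-SVP. The two bonds to sulfur show a C2-S6 bond order of 0.20 at the transition state and a C4-S6 bond order of 0.42. C2-S6 has made 73% of its change in bond order, and C4-S6 has made 46% of its change in bond order.

The carbon chain can be read in the same way. The three carbon-carbon bonds drawn double in the triene show a C2-C10 bond order of 1.53, a C7-C5 bond order of 1.54 and a C9-C4 bond order of 1.35. The two drawn single there show a C10-C7 bond order of 1.25 and a C5-C9 bond order of 1.32. Sulfur itself carries 1.91 e on S6 at the reactant end of the path and 1.48 e on S6 at the transition state.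

Where does that place the saddle point? The two sulfur bonds taken as a pair have a synchronicity of 0.77 at the transition state. On average the two breaking bonds stand at 60% of their change in bond order at the transition state. The blind forecast that the transition state would be central holds: the transition state is central.

What remains is the energy. The level is ωB97M-V/def2-TZVP//B3LYP-D3(BJ)/def2-SVP in the gas phase and the energies are given in electronic energy, unless something else is named; a barrier is counted from the reactant at its lowest located minimum. The whole step comes with a reaction energy in electronic energy between the separate, relaxed molecules of the two sides at ωB97M-V/def2-TZVP//B3LYP-D3(BJ)/def2-SVP in the gas phase that comes to 27.0 kcal/mol.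

Does a continuum medium move the climb? Going from the gas phase to the SMD (solvation model based on density) continuum model of acetonitrile at B3LYP-D3(BJ)/def2-SVP, in electronic energy, moves the barrier, counted from the reactant at its lowest located minimum, by 0.0 kcal/mol, which counts as about the same. For the other solvent, going from the gas phase to the SMD (solvation model based on density) continuum model of toluene at B3LYP-D3(BJ)/def2-SVP, in electronic energy, moves the barrier, counted from the reactant at its lowest located minimum, by 0.0 kcal/mol, which counts as about the same.

And how high is the climb itself? The barrier in electronic energy above the reactant at its lowest located minimum in the gas phase, always with the saddle point and the minima on both sides as optimised at B3LYP-D3(BJ)/def2-SVP, comes to 22.7 kcal/mol at B3LYP-D3(BJ)/def2-SVP, 24.3 kcal/mol at B3LYP-D3(BJ)/6-31G(d), 32.3 kcal/mol at M06-2X/6-311+G(d,p), 32.7 kcal/mol at ωB97X-D/6-311+G(d,p) and 38.5 kcal/mol at ωB97M-V/def2-TZVP. The blind forecast of 24.0 kcal/mol for the barrier in electronic energy above the reactant at its lowest located minimum at ωB97M-V/def2-TZVP//B3LYP-D3(BJ)/def2-SVP in the gas phase lies 14.5 kcal/mol under the calculated value.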